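Let us put the step on the board: `c1([nH]c(cc2ncn([C@H]3OCCCC3)c21)N[C:7](=[O:1])[O:4][C:8](C)(C)[CH3:9])=O>>C[C:8](=[CH2:9])C.c1(=O)c2c(ncn2[C@@H]2CCCCO2)cc(N[C:7]([OH:1])=[O:4])[nH]1`. The drawing shows a loss of isobutene from a tert-butyl carbamate.

The forecaster pictured O1 reaching back to take H9 from C9 as C8-O4 came apart. It reasoned that the tertiary centre C8 would stabilise positive charge well, so the transition state should be strongly polar. The forecaster expected C8-O4 to run well ahead of the proton. That should leave something close to a tert-butyl cation beside a carbamate anion. The bond should therefore be very stretched at the transition state. The forecaster reasoned that the charged oxygen would be basic and the cation-like fragment a strong acid, so O1-H9 should be formed to a fair degree.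

For the height of the barrier, the forecaster argued that the carbamate nitrogen would make O1 a better base by donating into the carbonyl. It reasoned that the electron-poor ring system would draw density from that nitrogen and help the departing fragment carry negative charge. Both effects should lower the barrier slightly next to a simple alkyl carbamate. The forecaster thought the step should stay costly in the gas phase with nothing there to support charge separation. It judged that the free energy correction would be small because the cyclic transition state would lose some rotor freedom and the loosened bond would give some back.

Let us read the board once more before we look at any numbers. O4 joins the carbonyl carbon C7 to the tert-butyl carbon C8, and H9 sits on C9, a methyl carbon of that group. The drawing has O1-H9 forming, with C8-O4 and C9-H9 breaking. C7-O1 becomes a single bond, O4-C7 rises to a double bond and C8-C9 becomes a double bond.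

Now we turn to the calculation. The origin of both energies and geometries is OrbMol v2, which is a neural network potential. The potential approximates ωB97M-V with def2-TZVPD. Each electronic energy holds a correction from a small network trained on similar steps at the potential's target DFT level. On the board we note the setting: gas-phase free energy (low modes treated after Grimme, 298 K, 1 atm), with barriers counted from the starting minimum.

For the bond that breaks at O4, the optimised structures carry a C8-O4 distance of 1.47 Å at the reactant end of the path and a C8-O4 distance of 2.24 Å at the saddle point. The guess of 2.45 Å for C8-O4 was 0.21 Å too long.

We move over to the hydrogen. Its old bond shows C9-H9 measuring 1.09 Å at the reactant end of the path and a C9-H9 distance of 1.24 Å in the transition state. On the other side of H9 we find O1-H9 at 1.42 Å at the saddle. Concerning this new bond, the forecast of 1.30 Å for O1-H9 turned out 0.12 Å too short.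

How far has each bond changed at the saddle point? Wiberg bond orders were computed with GFN2-xTB. The three bonds drawn as forming or breaking show C8-O4 with a bond order of 0.17 at the transition state, O1-H9 with a bond order of 0.26 and C9-H9 with a bond order of 0.55. Around C7 we write down C7-O1 with a bond order of 1.38 and O4-C7 with a bond order of 1.44. Between the two carbons of the departing group stands C8-C9 with a bond order of 1.37.

That leaves the energies. For the step as a whole, the calculation arrives at a 9.5 kcal/mol reaction energy, between the minima at either end, the products staying together as one complex. For the saddle point itself, we write a barrier of 36.0 kcal/mol. The blind forecast of 36.0 kcal/mol for the barrier was right to the printed digit. The path was followed from one starting conformer. Thermal terms come from the uncorrected potential.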